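On seeing `[CH2:5]=[S+:4][O-:8].c1ccc([C:2]#[CH:9])nc1>>c1ccc([C:2]2=[CH:9][CH2:5][S:4][O:8]2)nc1` the forecaster thought of a three-atom unit meeting a two-atom unit.

As drawn, from left to right, this step is a 1,3-dipolar cycloaddition of a sulfine (a thiocarbonyl oxide) to an alkyne.

Partner A is `[CH2:5]=[S+:4][O-:8]`, which bears S4, C5 and O8, and partner B is `[CH:9]#[C:2]c1ccccn1`, which bears C2 and C9.

Reading the drawing before anything else: C5 is a methylene carbon double-bonded to S4, and S4 also carries O8. The formal plus sits on S4 and the formal minus on O8. C9 is the terminal alkyne carbon and C2 the internal one, and C2 bears the pyridine ring. Two bonds form, C5-C9 and O8-C2. C5-S4 drops to a single bond. The new ring has five atoms, namely C5, S4, O8, C2 and C9, with a double bond between C2 and C9.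

Now the reasoning from the structures alone. The forecaster reasoned that C5 would have carbanion-like character next to the positive sulfur. It reasoned that C5 would be the more nucleophilic end and would seek C9. The forecaster judged that the pyridine ring would stabilise charge on C2, so C9 should be the carbon that accepts electron density. The oxygen end was thought to be less nucleophilic and should close onto C2 at a slower pace. The forecaster pictured the pyridine ring helping the carbon-carbon bond along while delaying the oxygen closure. It concluded that the carbon-carbon bond should be the more advanced of the two at the saddle point. The forecaster expected C5-C9 near a typical partly formed carbon-carbon distance and O8-C2 noticeably longer. It reasoned that neither bond would be close to its final length at that point. The forecaster concluded that the transition state would be central. For the height of the climb, the alkyne should be a reluctant partner for this dipole. The forecaster expected the lost translational and rotational freedom to add a further penalty in free energy. It concluded with a single figure for the barrier above the separated molecules.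

On to the calculation, geometry to start with. The saddle point is a true one, with a single imaginary frequency of 434i cm-1. Along the path the bonds change in one stage.

Take the carbon-carbon contact: the optimised structure has C5-C9 measuring 2.07 Å at the transition state. The forecast of 2.20 Å for C5-C9 was 0.13 Å too long, which counts as a hit.

The oxygen-carbon contact comes next, with O8-C2 measuring 2.57 Å. The forecast of 2.45 Å for O8-C2 was 0.12 Å too short, which counts as a hit.

For scale, the path ends with C5-C9 measuring 1.51 Å at the product end of the path and O8-C2 measuring 1.36 Å.

Lengths alone leave open how far each bond has come, so bond orders are the next thing to look at. The charges are IAO charges and the bond orders are of Wiberg's kind, in the IAO basis, at B3LYP-D3(BJ)/def2-SVP. The saddle point has a C5-C9 bond order of 0.41 at the transition state and an O8-C2 bond order of 0.16. The bonds already in place stand at a C5-S4 bond order of 1.35, a C9-C2 bond order of 2.46 and an S4-O8 bond order of 1.22. As progress figures, C5-C9 has covered 40% of the way to its product bond order, and O8-C2 has covered 15% of the way to its product bond order. Over both, on average the two forming bonds stand at 28% of their change in bond order. The blind forecast that the transition state would be central does not hold: the transition state is early.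

Now the sequence of events. At the transition state, C5-C9 is further along than O8-C2, with a synchronicity of 0.55 at the transition state. Along the path C5-C9 changes before O8-C2. The motion at the saddle point tells the same kind of thing in its own terms: of the stretching of the two forming bonds in the imaginary mode, C5-C9 makes up 91%.

Next, the orbitals and the charge between the two molecules. The gap from the HOMO of partner A to the LUMO of partner B at B3LYP-D3(BJ)/def2-SVP, 5.8 eV, is larger than the gap from the HOMO of partner B to the LUMO of partner A at B3LYP-D3(BJ)/def2-SVP, 4.6 eV. For the charge, partner B has given up 0.04 e of charge at the transition state, and partner A has taken up 0.04 e of charge at the transition state.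

That leaves the energy, and its convention needs fixing here: energies are given in free energy (harmonic, 1 atm) at ωB97M-V/def2-TZVP//B3LYP-D3(BJ)/def2-SVP in the gas phase, unless something else is named, and a barrier is counted from the separated molecules. What does it cost to bring the partners into shape? The electronic distortion energy of partner B at B3LYP-D3(BJ)/def2-SVP in the gas phase, 7.4 kcal/mol, is smaller than that of partner A, 10.9 kcal/mol. Set against this is an electronic interaction energy of -8.7 kcal/mol between the two distorted partners at the transition state at B3LYP-D3(BJ)/def2-SVP in the gas phase. The saddle point then has a barrier of 9.5 kcal/mol in electronic energy above the separated molecules at B3LYP-D3(BJ)/def2-SVP in the gas phase. A note on the medium, for reference: going from the gas phase to a conductor-like polarizable continuum model of acetonitrile at B3LYP-D3(BJ)/def2-SVP, in electronic energy, raises the barrier, counted from the separated molecules, by 1.4 kcal/mol. With the other acetonitrile model, going from the gas phase to the SMD (solvation model based on density) continuum model of acetonitrile at B3LYP-D3(BJ)/def2-SVP, in electronic energy, moves the barrier, counted from the separated molecules, by 0.2 kcal/mol, which counts as about the same.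

The overall step has a reaction energy in free energy (harmonic, 1 atm) between the separate, relaxed molecules of the two sides at ωB97M-V/def2-TZVP//B3LYP-D3(BJ)/def2-SVP in the gas phase that comes to -38.9 kcal/mol.

Last comes the height of the climb in free energy. The barrier in free energy (harmonic, 1 atm) above the separated molecules in the gas phase, always with the saddle point and the minima on both sides as optimised at B3LYP-D3(BJ)/def2-SVP, comes to 21.9 kcal/mol at B3LYP-D3(BJ)/def2-SVP, 27.6 kcal/mol at M06-2X/6-311+G(d,p), 21.6 kcal/mol at PBE0-D3(BJ)/def2-SVP, 33.5 kcal/mol at ωB97X-D/def2-TZVP and 32.6 kcal/mol at ωB97M-V/def2-TZVP. The blind forecast of 28.0 kcal/mol for the barrier in free energy (harmonic, 1 atm) above the separated molecules at ωB97M-V/def2-TZVP//B3LYP-D3(BJ)/def2-SVP in the gas phase was 4.6 kcal/mol too low.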